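Start with what hangs on the reacting atoms in `CC(=O)[CH:9]=[N+:5]=[N-:4].COC[C:2](C)=[CH2:6]>>COC[C@@:2]1(C)[C@@H:9](C(C)=O)[N:5]=[N:4][CH2:6]1`. As drawn, from left to right, this step is a 1,3-dipolar cycloaddition of a diazo compound to an alkene.

The diazo compound on the left offers a chain of three reacting atoms: C9, N5 and N4. C9 carries one hydrogen and an acetyl group, which puts the ketone carbonyl directly next to the reacting carbon. N5 is drawn with a formal positive charge and N4 with a formal negative charge, and neither nitrogen carries a substituent. The molecule is neutral overall. The alkene on the right has its double bond between C2 and C6. C6 is a bare methylene end with two hydrogens. C2 has no hydrogen: it carries a methyl group and a methoxymethyl group, whose ether oxygen stands one carbon away from C2.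

The labels pair the ends like this: the diazo carbon C9 meets the substituted alkene carbon C2, and the terminal nitrogen N4 meets the methylene carbon C6. Two bonds form, C9-C2 and N4-C6. C9-N5 drops to a single bond, and so does C2-C6. N5-N4 is drawn double on both sides of the arrow. The acetyl group and the methoxymethyl group come through as drawn, with no bond inside them changing. Nothing leaves: every atom of both molecules ends up in the one product.

New in the product is a ring through C9, N5, N4, C6 and C2, uncharged as drawn, with the acetyl group on C9 and the methyl and methoxymethyl groups on C2. Both of these carbons are drawn as stereocentres.

Counted from the separated molecules; in this class two molecules meet at the saddle point; all at B3LYP-D3(BJ)/def2-SVP in the gas phase, the geometries and harmonic frequencies too. The energy that vibrations keep at absolute zero, the zero-point energy, differs between starting point and saddle point: that difference is added. The barrier goes from 17.1 kcal/mol in electronic energy to 18.5 kcal/mol with zero-point energy: by +1.4 kcal/mol. 641 reactions counted for the class: a median correction of +1.6 kcal/mol, four in five between +1.2 kcal/mol and +2.0 kcal/mol. For a further reaction of the class: its electronic barrier plus 1.6 kcal/mol, margin 0.4 kcal/mol: enough in at least four of five counted reactions. Here: 18.7 kcal/mol by the sum, 18.5 kcal/mol by the calculation: 0.2 kcal/mol apart, inside the margin.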